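Two molecules are drawn, `[CH2:2]=[CH:1][CH2:6][O:3][C:9](=[CH2:7])CC` and `[CH2:2]=[CH:1][CH2:6][O:3][C:9](=[CH2:7])OCC`. Each has an allyl chain on O3, running through C6, C1 and C2, and O3 is joined to C9, which carries a double bond to the methylene end C7. In the step, C7-C2 forms and O3-C6 breaks, while C9-O3 and C1-C6 rise to double bonds and C9-C7 and C1-C2 drop to single bonds. The reacting atoms form a ring of six atoms, a chair at the transition state. The one difference is the group on C9: an ethyl group in the ethyl member, an ethoxy group in the ethoxy member. That group stands directly on a ring atom, between O3 and C7.

What should this change do? The forecaster reasoned that O3-C6 would break ahead of the forming C7-C2 bond and that the transition state would carry positive charge around C9. It reasoned that a group able to feed electrons into that centre would help the transition state more than the starting ether. An ethyl group was thought to do this only weakly. The forecaster argued that the lone pair on the ethoxy oxygen would conjugate directly with C9 and would be worth much more at the transition state than in the reactant. The forecaster expected the ester carbonyl of the ethoxy product to make that reaction more exothermic and to lower its barrier along with it. The forecaster concluded that the ethoxy member would have the lower barrier, and it guessed a size for the gap.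

Energies are given in electronic energy at ωB97M-V/def2-TZVP//B3LYP-D3(BJ)/def2-SVP in the gas phase, unless something else is named, and a barrier is counted from the reactant at its lowest located minimum. The blind forecast that the ethoxy member would have the lower barrier holds: the barrier in electronic energy above the reactant at its lowest located minimum at ωB97M-V/def2-TZVP//B3LYP-D3(BJ)/def2-SVP in the gas phase for the ethoxy member, 24.7 kcal/mol, is lower than that for the ethyl member, 32.5 kcal/mol. Regarding the margin, the blind forecast of 3.0 kcal/mol for the gap by which the ethoxy member would lie below the other, both barriers taken in electronic energy above the reactant at its lowest located minimum at ωB97M-V/def2-TZVP//B3LYP-D3(BJ)/def2-SVP in the gas phase, came out 4.8 kcal/mol too small.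

In the calculation, the barrier in electronic energy above the reactant at its lowest located minimum at ωB97M-V/def2-TZVP//B3LYP-D3(BJ)/def2-SVP in the gas phase of the ethoxy member lies 7.8 kcal/mol below that of the ethyl member. The geometry optimisation has its own energies, and with them the barrier in electronic energy above the reactant at its lowest located minimum at B3LYP-D3(BJ)/def2-SVP in the gas phase for the ethyl member, 27.7 kcal/mol, is higher than that for the ethoxy member, 20.1 kcal/mol.

What do the two transition states look like? The charges are IAO charges and the bond orders are of Wiberg's kind, in the IAO basis, at B3LYP-D3(BJ)/def2-SVP.

O3 is joined directly to C9, and its bond to C6 is the breaking one. O3-C6 at the transition state of the ethyl member, 1.89 Å, is longer than that bond at the transition state of the ethoxy member, 1.85 Å.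

The forming bond starts at C7, the other neighbour of C9 in the ring. C7-C2 at the transition state of the ethyl member, 2.33 Å, is shorter than that bond at the transition state of the ethoxy member, 2.45 Å.

How evenly do the two bonds change within each member? At the transition state of the ethyl member, C7-C2 is less advanced than O3-C6, and O3-C6 is further along than C7-C2 at the transition state of the ethoxy member. Along the path, the transition state of the ethyl member is central, while the transition state of the ethoxy member is early.

Where does each step end? The products are `C=CCCC(=O)CC` and `C=CCCC(=O)OCC`, and the reaction energy in electronic energy between the separate, relaxed molecules of the two sides at ωB97M-V/def2-TZVP//B3LYP-D3(BJ)/def2-SVP in the gas phase for the ethoxy member, -36.4 kcal/mol, is lower than that for the ethyl member, -20.4 kcal/mol.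

Now the charges on the reacting atoms. The two members are about the same in the charge on O3, the charge on C6 and the charge on C2, all at the transition state. At C7, the charge on C7 at the transition state of the ethyl member, -0.32 e, is more positive than that at the transition state of the ethoxy member, -0.36 e.

Does the charge on C7 at the transition state go along with the barrier in this pair?

In this pair the lower barrier in electronic energy above the reactant at its lowest located minimum at ωB97M-V/def2-TZVP//B3LYP-D3(BJ)/def2-SVP in the gas phase goes with the more negative charge on C7 at the transition state.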